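In `N[C:8](=[N:4][CH:3]=O)[NH2:9]>>N[C:8]#[N:4].O=[CH:3][NH2:9]`, N9-C3 has to be made, and C3-N4 and C8-N9 have to be broken: what barrier does the calculation give for this step, and what should I allow for on the next one of its kind?

The steps classed with this one are steps that start from one molecule, taken from a public data set and computed anew; they share one pattern of bonds with it: a carbon-nitrogen bond forms, two carbon-nitrogen bonds break and a carbon-nitrogen double bond becomes a triple bond. For the class it counts which bonds change and which of them share an atom, nothing else in the molecule; no member has more than 9 non-hydrogen atoms.

Start with the reactant, `N[C:8]([NH2:9])=[N:4][CH:3]=O`. Its centre is C8, a carbon bonded to three nitrogens: N4 through a double bond, N9 as an amino group, and a second amino group that carries no label. N4 bears no hydrogen, and its single bond runs to C3. C3 is a formyl carbon, bearing one hydrogen and a double bond to oxygen. The amino nitrogen N9 leaves C8 and attaches to C3, while C3 lets go of N4. At the saddle point the reacting atoms C8, N4, C3 and N9 form a ring of four atoms. C8-N4 rises to a triple bond, and N4 ends up bonded to C8 alone. With the unlabelled amino group on C8, that unit is cyanamide, `N#CN`. N9 now stands on C3 as the amino group of formamide, `NC=O`, the second product of this one molecule.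

Counted from the minimum at the reactant end of the path: electronic energies, gas phase, geometries from B3LYP-D3(BJ)/def2-SVP throughout. This step's barrier is 77.7 kcal/mol at B3LYP-D3(BJ)/def2-SVP and 74.9 kcal/mol at ωB97M-V/def2-TZVP: it moves by -2.8 kcal/mol. Of its class 36 steps are computed alike: for them that move has a median of -2.5 kcal/mol, and eight of ten lie between -4.3 kcal/mol and +1.8 kcal/mol: this step lies inside that span. Between B3LYP-D3(BJ)/def2-SVP and ωB97M-V/def2-TZVP the class moves by -2.5 kcal/mol in the median, less than the scatter around it: what counts on a next step of this class computed alike is the allowance, 4.3 kcal/mol around the barrier at B3LYP-D3(BJ)/def2-SVP with the median added: it held in eight of ten or more of these steps. For this step the sum of 77.7 kcal/mol and the median is 75.2 kcal/mol; the barrier at ωB97M-V/def2-TZVP is 74.9 kcal/mol, 0.3 kcal/mol away, within the allowance; without the median the distance is 2.8 kcal/mol. The 36 steps counted include this step.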